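The forecaster in this case could see the structures of the two partners, the bonds that change, the level and the medium; it could see no number of the calculation. The reaction before it was `c1(cc(C#N)cc(c1)F)-c1ccc2c(c1)n(C1CCCCC1)[c:4]([O-:1])n2.c1(ccc(cc1)F)[CH2:7][Br:6]>>Fc1cc(C#N)cc(-c2ccc3n[c:4](n(c3c2)C2CCCCC2)[O:1][CH2:7]c2ccc(cc2)F)c1.[Br-:6]`.

What happens here is a displacement of halide from an alkyl halide by an aryloxide.

In the substrate O1 carries the negative charge and is bonded to C4, a ring carbon that also bears the nitrogen with the cyclohexyl group. In the fluorobenzyl bromide the methylene carbon C7 stands between the fluorinated ring and Br6. Between the two sides O1-C7 forms and C7-Br6 breaks, and the product has O1 bonded to both C4 and C7, beside a bromide ion.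

From the structures alone the forecaster reasoned that the charge of the anion was shared between O1 and the ring nitrogen. The forecaster argued that the cyano- and fluoro-substituted aryl group would spread that charge further. It reasoned that the anion would be a weaker nucleophile than a simple alkoxide. Bromide should be a good leaving group. The forecaster thought that the benzylic carbon would help. The cyclohexyl group beside C4 should add a small penalty. The forecaster pictured the attack on C7 from the side opposite the bromine. The forecaster concluded that these effects would fix the barrier at one figure. It expected O1-C7 to stay long at the transition state and C7-Br6 to be stretched there.

The calculation supplies what the structures could not.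

Structures and energies were computed with OrbMol v2 (a neural network potential).

In what comes next, values are gas-phase electronic energy, counted from the partners' complex, where nothing else is named. The displacement comes out with a barrier of 17.1 kcal/mol. The barrier rests on one starting conformer.

The blind forecast of 11.0 kcal/mol for the barrier lies 6.1 kcal/mol under the calculated value.

For the bonding at the saddle point, bond orders (Wiberg) and charges are from GFN2-xTB. Around C7 the computed structure shows an angle O1-C7-Br6 of 167° at the saddle point. The bonds at O1 and C7 show an O1-C7 bond order of 0.32 at the saddle point and a C7-Br6 bond order of 0.45, alongside a C4-O1 bond order of 1.35. Between the two partners, the substrate has given up charge at the transition state, and the fluorobenzyl bromide has taken up charge at the transition state.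

Turning to the bond to bromine, the fluorobenzyl bromide has a C7-Br6 separation of 1.98 Å at the reactant end of the path, and the saddle point shows C7-Br6 measuring 2.52 Å in the transition state.

The guess of 2.40 Å for C7-Br6 is 0.12 Å shorter than the calculated value.

The new bond appears in the product with O1-C7 measuring 1.44 Å at the path's product end, and the saddle point has O1-C7 at 1.99 Å in the transition structure.

The guess of 2.03 Å for O1-C7 is 0.04 Å longer than the calculated value. The potential approximates ωB97M-V/def2-TZVPD.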